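`CO[C:5]1=[CH:9][C@@H:8](F)[C:3]1=O`

A methoxy group on C5, a fluorine on C8 and a carbonyl oxygen on C3 mark the reacting atoms of `CO[C:5]1=[CH:9][C@@H:8](F)[C:3]1=O>>CO[C:5](/[CH:9]=[CH:8]/F)=[C:3]=O`. The step drawn here, read from left to right, is an electrocyclic ring opening of a cyclobutenone to a vinylketene. The reactant is a four-membered carbon ring with one double bond in the ring and a ketone carbonyl. The product is an open chain with no ring. One bond breaks, C3-C8, the ring bond between the carbonyl carbon and the fluorine-bearing carbon. No new bond joins atoms that were apart. C3-C5 rises to a double bond, and C3 then carries two double bonds, one to C5 and one to its oxygen. C9-C8 rises to a double bond as well. C5-C9 drops to a single bond. C8, a stereocentre in the reactant with fluorine and hydrogen on it, is an alkene carbon in the product, drawn with fluorine and C5 trans across C9-C8. One set of geometries, optimised at B3LYP-D3(BJ)/def2-SVP, serves both levels; the energies are electronic, in the gas phase; a reaction energy is the difference between the reactant and the product, each at its lowest located minimum. At B3LYP-D3(BJ)/def2-SVP this step's reaction energy is 11.1 kcal/mol; at ωB97M-V/def2-TZVP it is 14.7 kcal/mol; that is a shift of +3.6 kcal/mol. Within the class, over 919 counted steps, the shift has its median at +2.6 kcal/mol; +1.2 kcal/mol to +4.1 kcal/mol holds eight of ten; among those counted, this step lies inside that span. For a further step in this class, the reaction energy at ωB97M-V/def2-TZVP is estimated as the one at B3LYP-D3(BJ)/def2-SVP plus 2.6 kcal/mol, give or take 1.5 kcal/mol, as far as that span reaches from the median; such a margin covers the move from one level to the other and says nothing of the error left at the second. This step by the rule: 11.1 kcal/mol plus 2.6 kcal/mol comes to 13.7 kcal/mol, against 14.7 kcal/mol at ωB97M-V/def2-TZVP; the difference, 1.0 kcal/mol, is inside the margin.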